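Let us start with the bonds. In `C[C:6](N)=[CH2:4].C[NH:9][CH:3]=O>>C[C:6](N)([CH:3]=O)[CH2:4][NH:9]C` you can read off what has to happen: C3-C6 forms, N9-C4 forms, and N9-C3 breaks. The double bond C6-C4 drops to a single bond.

Who brings what? The formamide `C[NH:9][CH:3]=O` carries the formyl carbon C3 and the nitrogen N9, joined to each other. The alkene `[CH2:4]=[C:6](C)N` carries C6, which bears a methyl and an amino group, and the methylene end C4. The formyl group ends up on C6 and the methylamino group on C4, and you arrive at `CNCC(C)(N)C=O`.

How are the reacting atoms arranged at the saddle point? C3, C6, C4 and N9 form a ring of four atoms there.

Now you need a convention for the energies, and here it is: energies are given in electronic energy at B3LYP-D3(BJ)/def2-SVP in the gas phase, unless something else is named, and a barrier is counted from the separated molecules. The saddle point and the minima on both sides were optimised at that level, and the other levels are single points on those structures.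

How high is the climb? For the geometry's own level the calculation finds a barrier of 59.8 kcal/mol in electronic energy above the separated molecules at B3LYP-D3(BJ)/def2-SVP in the gas phase.

What does a paper quote if it uses another level? Take them one by one. The next level yields a barrier of 66.7 kcal/mol in electronic energy above the separated molecules at B3LYP/def2-SVP//B3LYP-D3(BJ)/def2-SVP in the gas phase. How large is that shift? In the comparison, set against B3LYP-D3(BJ)/def2-SVP, B3LYP/def2-SVP//B3LYP-D3(BJ)/def2-SVP raises the barrier, counted from the separated molecules, by 6.9 kcal/mol, both in electronic energy in the gas phase.

Then turn to the remaining level, where the computed result is a barrier of 63.3 kcal/mol in electronic energy above the separated molecules at M06-2X/def2-TZVP//B3LYP-D3(BJ)/def2-SVP in the gas phase. And its shift? Here, set against B3LYP-D3(BJ)/def2-SVP, M06-2X/def2-TZVP//B3LYP-D3(BJ)/def2-SVP raises the barrier, counted from the separated molecules, by 3.4 kcal/mol, both in electronic energy in the gas phase.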